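In the reaction `CNC(=O)Nc1cc(Oc2cncc(C)c2)c([C@H]2C[C@@H]2C(C)(C)[OH:3])cn1.CC(C)[C:4](=O)[n+:9]1ccc(N2CCCC2)cc1.CC(=O)[O-:6]>>CNC(=O)Nc1cc(Oc2cncc(C)c2)c([C@H]2C[C@@H]2C(C)(C)[O:3][C:4](=O)C(C)C)cn1.CC(=O)[OH:6].c1c[n:9]ccc1N1CCCC1`, O3 carries H3 and is bonded to a tertiary carbon that also bears two methyl groups and a cyclopropane ring. In the isobutyryl pyrrolidinopyridinium, the carbonyl carbon C4 bears an isopropyl group and is bonded to N9, the positively charged ring nitrogen. A pyrrolidine ring is attached to the ring carbon opposite N9. The acetate offers O6, which carries the formal negative charge. In the products, O3 is bonded to C4 in an ester group, the former H3 is bonded to O6, and N9 is a neutral pyridine nitrogen. O3-C4 and H3-O6 form, while C4-N9 and O3-H3 break. The step is an acyl transfer from an acyl pyridinium ion to an alcohol, with a carboxylate taking the proton.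

The forecaster was given the structures, the changing bonds, the method and what was asked, and no number. The forecaster reasoned that the pyrrolidino group would donate into the pyridinium ring, which should make C4 less electrophilic and strengthen C4-N9. The forecaster argued that the branched isobutyryl group and the tertiary oxygen would make the approach to C4 poor. The forecaster expected acetate to act as a strong base and to remove H3 as O3 bonds to C4, which should give a powerful nucleophile. Charge neutralisation within the ion pair should supply a large driving force. The forecaster concluded that this balance would give a barrier above that for a primary alcohol. The forecaster expected C4-N9 to be stretched because the pyridine should be a good leaving group. The forecaster reasoned that hindrance would keep O3-C4 somewhat long, and that the strong nucleophile would bring it inside van der Waals contact.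

The geometries come next. The reactant side has a C4-N9 length of 1.47 Å at the reactant end and O3-H3 measuring 1.00 Å at the reactant end. The optimised transition state shows 1.90 Å for O3-C4 and 1.16 Å for H3-O6 and 1.54 Å for C4-N9 and 1.27 Å for O3-H3. The product side has an O3-C4 separation of 1.34 Å at the path's end and H3-O6 measuring 1.02 Å at the end of the path.

Now the forming bond to oxygen. The blind guess of 1.75 Å for O3-C4 at the transition state proved 0.15 Å too short. On the side of the leaving pyridine, the forecast of 1.75 Å for C4-N9 was 0.21 Å too long.

How far have the bonds changed at the transition state? The bond orders are Wiberg values, from GFN2-xTB. The heavy-atom bonds carry an O3-C4 bond order of 0.39 at the saddle point and a C4-N9 bond order of 0.80. The two bonds to the moving proton carry an H3-O6 bond order of 0.49 and an O3-H3 bond order of 0.33.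

How high is the step? Barriers are counted from the reactant-side minimum, in gas-phase electronic energy; at the reactant end the molecules form one complex. The origin of both energies and geometries is OrbMol v2 (a neural network potential). The potential imitates ωB97M-V/def2-TZVPD. A small network taught on like steps at the potential's target DFT level adjusted the electronic energies and left the geometries unchanged. The calculation returns an 11.4 kcal/mol barrier. The blind forecast of 14.0 kcal/mol for the barrier ended up 2.6 kcal/mol too high. For the step as a whole, the computation gives a reaction energy that comes to -17.5 kcal/mol, between the minima at either end, with the products together as one complex. The start is one located arrangement of the partners, in one conformer, which need not be the lowest. Zero-point energy is missing from the electronic energies, while a hydrogen moves in this step. The drawing leaves out a hydrogen bond from the former H3 to N9, present at the end. The path ends with the pyridine off the carbon, and a shallow adduct in between cannot be ruled out at the reference level.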